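`COc1ccc([C@@H:3]2[CH:1]=[C:8](C(F)(F)F)[O:2]2)cc1`

Let us stand at the board and look at what is drawn. C3 carries a hydrogen and a para-methoxyphenyl group, C8 carries a trifluoromethyl group, and C1 between them carries a hydrogen. O2 is bonded to both C3 and C8. The drawn ring has four atoms. Here is the whole reaction: `COc1ccc([C@@H:3]2[CH:1]=[C:8](C(F)(F)F)[O:2]2)cc1>>COc1ccc(/[CH:3]=[CH:1]/[C:8](C(F)(F)F)=[O:2])cc1`.

Reading across the arrow, O2-C3 breaks, O2-C8 rises to a double bond, C1-C3 rises to a double bond, and C8-C1 drops to a single bond. As drawn, from left to right, this step is a four-electron ring opening of a 2H-oxete.

How high is the saddle point on this path? And when one of us quotes "the barrier", which number is meant? We begin by fixing a convention. Unless something else is named, an energy here is an electronic energy at ωB97M-V/def2-TZVP on geometries from B3LYP-D3(BJ)/def2-SVP in the gas phase, and a barrier is counted from the reactant at its lowest located minimum. On that footing the climb comes out as a 16.8 kcal/mol barrier in electronic energy above the reactant at its lowest located minimum at ωB97M-V/def2-TZVP//B3LYP-D3(BJ)/def2-SVP in the gas phase.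

What happens as we walk through the other kinds of energy, one rung at a time? The first rung is a 15.7 kcal/mol barrier in electronic energy with zero-point energy above the reactant at its lowest located minimum at ωB97M-V/def2-TZVP//B3LYP-D3(BJ)/def2-SVP in the gas phase. The second rung is a 15.6 kcal/mol barrier in enthalpy above the reactant at its lowest located minimum at ωB97M-V/def2-TZVP//B3LYP-D3(BJ)/def2-SVP in the gas phase. A standard state is the reference concentration or pressure to which the free energy of each species is referred. The third rung is a 16.5 kcal/mol barrier in free energy (harmonic, 1 atm) above the reactant at its lowest located minimum at ωB97M-V/def2-TZVP//B3LYP-D3(BJ)/def2-SVP in the gas phase. Its partner on the other standard state is a 16.5 kcal/mol barrier in free energy (harmonic, 1 M) above the reactant at its lowest located minimum at ωB97M-V/def2-TZVP//B3LYP-D3(BJ)/def2-SVP in the gas phase. The fourth rung is a 16.0 kcal/mol barrier in free energy (low modes after Grimme, 1 atm) above the reactant at its lowest located minimum at ωB97M-V/def2-TZVP//B3LYP-D3(BJ)/def2-SVP in the gas phase. Its partner is a 16.0 kcal/mol barrier in free energy (low modes after Grimme, 1 M) above the reactant at its lowest located minimum at ωB97M-V/def2-TZVP//B3LYP-D3(BJ)/def2-SVP in the gas phase.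

Now we ask from where the count runs. There is one reactant on the board, so there are no two partners to separate. We have one further starting point to place. The calculation gives a 16.8 kcal/mol barrier in electronic energy above the minimum at the reactant end of the path at ωB97M-V/def2-TZVP//B3LYP-D3(BJ)/def2-SVP in the gas phase.

Where does the step lead? The step has a -28.3 kcal/mol reaction energy in electronic energy between the minima at the two ends of the path at ωB97M-V/def2-TZVP//B3LYP-D3(BJ)/def2-SVP in the gas phase. The path shows a -34.6 kcal/mol reaction energy in electronic energy between the minima at the two ends of the path at B3LYP-D3(BJ)/def2-SVP in the gas phase.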